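`COc1cccc([S@:5]([CH2:9][CH:1]=[CH2:2])=[O:4])c1`

Look at the sulfur atom S5 in the left-hand structure and you find three groups on it: the oxygen O4, drawn doubly bonded; the methylene carbon C9; and a benzene ring that carries a methoxy group meta to the sulfur. What sits next to C9? C9 is joined to C1, and C1 is doubly bonded to the terminal methylene carbon C2, which makes the carbon chain on sulfur an allyl group. The sulfur is drawn with a defined configuration. The step as drawn is `COc1cccc([S@:5]([CH2:9][CH:1]=[CH2:2])=[O:4])c1>>COc1cccc([S:5][O:4][CH2:2][CH:1]=[CH2:9])c1`.

The step drawn here, read from left to right, is a [2,3]-sigmatropic rearrangement of an allylic sulfoxide or selenoxide (the Mislow-Evans type).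

Which bonds change, then? Begin at the oxygen. The new bond C2-O4 forms, joining O4 to the terminal carbon of the allyl group. At the other end of that group, C9-S5 breaks. That makes one bond formed and one broken, and the other three changes are changes of order. In the carbon chain, C1-C9 rises to a double bond and C2-C1 drops to a single bond. Between sulfur and oxygen, S5-O4 drops to a single bond. At the saddle point, O4, S5, C9, C1 and C2 form a ring of five atoms.

And what is new in the product, `[CH2:9]=[CH:1][CH2:2][O:4][S:5]c1cccc(OC)c1`? O4 now bears both S5 and C2, each through a single bond. S5 bears only O4 and the benzene ring, and the defined configuration drawn at sulfur is gone. C9 is now the terminal methylene carbon of the double bond. The methoxy group and the benzene ring take no part: none of their bonds changes.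

Electronic energies in the gas phase, barriers from the reactant at its lowest located minimum; both levels on geometries from B3LYP-D3(BJ)/def2-SVP. 0.0 kcal/mol: by so much this step's barrier moves from B3LYP/def2-SVP, 13.1 kcal/mol, to B3LYP-D3(BJ)/def2-SVP, 13.1 kcal/mol. Among the 63 steps of its class computed alike the median move is -0.8 kcal/mol; between -1.4 kcal/mol and 0.0 kcal/mol lie eight of ten: this step lies at the upper edge of that span. A next step of this class computed alike: its barrier at B3LYP/def2-SVP plus the class's median, give or take 0.8 kcal/mol, is what to expect at B3LYP-D3(BJ)/def2-SVP: it held in eight of ten or more of these steps. This step's own sum, 12.3 kcal/mol, misses its barrier at B3LYP-D3(BJ)/def2-SVP by 0.8 kcal/mol: within the allowance; with nothing added the two barriers lie 0.0 kcal/mol apart; this step is itself among the 63 steps counted. This step's barrier is better taken from ωB97M-V/def2-TZVP, which on the same geometries gives 25.2 kcal/mol.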